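The bonds we have to make and break stand on the board in `C[c:9]1nc[cH:1][n:7][n:5]1.CO[C:6]#[CH:2]>>CO[c:6]1[cH:1]cn[c:9](C)[cH:2]1.[N:7]#[N:5]`: C9-C2 and C1-C6 form, and C9-N5 and N7-C1 break. Let us read the drawn molecules slowly. The ring of `C[c:9]1nc[cH:1][n:7][n:5]1` has six atoms, three of them nitrogen. Within it, C9 carries the methyl group and is bonded to N5, N5 is bonded to N7, and N7 is bonded to C1, which carries a hydrogen. In `[CH:2]#[C:6]OC`, C6 carries the methoxy group and a triple bond joins it to C2, which carries a hydrogen.

Now we draw the other side. N5 and N7 come away as `N#N`. The ring of `CO[c:6]1[cH:1]cn[c:9](C)[cH:2]1` again has six atoms, one of them nitrogen. In it, C6 stands between C1 and C2, and C2 stands next to C9. C9 keeps its methyl group and C6 its methoxy group. The one ring nitrogen is the third nitrogen of the starting ring, still bonded to C9.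

As drawn, from left to right, this step is a Diels-Alder reaction of a triazine or pyridazine with an alkyne in which dinitrogen leaves in the same kinetic step. From the saddle point the path followed at this level leads down to the aromatic ring and dinitrogen and passes the bicyclic adduct's geometry without stopping at a minimum.

We now walk along the path from the reactant end, with the four labelled bonds in view. For the numbers we write up, unless the sentence names something else, read every energy as electronic energy at B3LYP-D3(BJ)/def2-SVP in the gas phase and every barrier as measured from the complex of the two partners. For the bonds, the bond orders are of Wiberg's kind, in the IAO basis and the charges are IAO charges. Take C9 and C2, and C1 and C6, with C9-N5 and N7-C1 beside them: at 2% of the stretch of the path in which the bonds change, the electronic energy at B3LYP-D3(BJ)/def2-SVP in the gas phase is 19.5 kcal/mol above the complex of the two partners, with C9-C2 at 2.48 Å (bond order 0.09), C1-C6 at 2.46 Å (0.09), C9-N5 at 1.35 Å (1.36), N7-C1 at 1.34 Å (1.42).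

Where on this stretch does the transition state lie? The transition state comes at 15% of the stretch of the path in which the bonds change. How far have the bond changes come at that saddle point? Judged by how far the bond changes have come at the transition state, 19% on average (under 40% early, over 60% late), the transition state is early; the per cent of the stretch says where it lies on the way, which is another measure. Of C1-C6 and C9-C2, which has come further there? C1-C6 and C9-C2 are about equally far along at the transition state. And of C9-N5 and N7-C1? At the transition state, C9-N5 and N7-C1 are about equally far along.

How high does the saddle point stand? The calculation gives a 26.4 kcal/mol barrier in electronic energy above the complex of the two partners at B3LYP-D3(BJ)/def2-SVP in the gas phase. Beside it stands a 27.4 kcal/mol barrier in electronic energy above the complex of the two partners at ωB97M-V/def2-TZVP//B3LYP-D3(BJ)/def2-SVP in the gas phase.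

We turn to sequence. C9-C2 against C9-N5, and C1-C6 against N7-C1: which of each pair changes first along the path? Along the path C9-C2 changes before C9-N5, and along the path C1-C6 changes before N7-C1. The path runs in two stages through a single transition state, with no minimum between them.

We return to C9-N5 and N7-C1, with C9-C2 and C1-C6 beside them: at 75% of the stretch of the path in which the bonds change, the electronic energy at B3LYP-D3(BJ)/def2-SVP in the gas phase is 33.5 kcal/mol below the complex of the two partners, with C9-C2 at 1.48 Å (bond order 1.09), C1-C6 at 1.47 Å (1.08), C9-N5 at 1.78 Å (0.58), N7-C1 at 1.76 Å (0.61). The point at 75% of that stretch is not the path's end: its energy stands 70.4 kcal/mol above the minimum at the product end of the path. The calculation gives a reaction energy that comes to -103.9 kcal/mol in electronic energy between the minima at the two ends of the path at B3LYP-D3(BJ)/def2-SVP in the gas phase.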